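`C/[CH:2]=[C:4](\C)[NH:7][CH:9]=O`

A formyl group sits on N7, and a methyl group sits on each of the two alkene carbons, C2 and C4, in this step: `C/[CH:2]=[C:4](\C)[NH:7][CH:9]=O>>[H]/[N:7]=[C:4](/C)[CH:2](C)[CH:9]=O`. The steps of its class are taken from two public data sets and computed anew: those in which the same pattern of bonds between the same elements forms, breaks and changes in order. Reading it as a synthetic chemist, I see a small open-chain formamide whose nitrogen is also part of an enamine unit. N7 carries one hydrogen, the formyl carbon C9 and the alkene carbon C4. C4 stands between N7 and C2 and bears its methyl group. C2, the other end of the carbon-carbon double bond, bears a methyl group and one hydrogen. C9 bears one hydrogen and a doubly bonded oxygen. No atom carries a formal charge on either side of the arrow, and neither molecule contains a ring. The two are isomers, built from the same atoms.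

What changes is the attachment of the formyl group, which passes from the nitrogen to the alkene carbon that has no nitrogen on it. N7-C9 breaks and the new bond C9-C2 forms. In the same step, N7-C4 rises to a double bond and C4-C2 drops to a single bond. The four reacting atoms are C2, C4, N7 and C9, and at the saddle point they form a ring of four atoms. Both methyl groups and the oxygen stay where they were, and so do the hydrogens on C2, N7 and C9.

The product is a carbon-bonded aldehyde with an imine next to it: N7 now bears a double bond to C4 and keeps its N-H bond, and C2 has become a saturated carbon carrying the formyl group. Electronic energies in the gas phase, barriers from the minimum at the reactant end of the path; both levels on geometries from B3LYP-D3(BJ)/def2-SVP. At M06-2X/def2-TZVP this step's barrier is 66.6 kcal/mol, at ωB97M-V/def2-TZVP 66.6 kcal/mol: a move by 0.0 kcal/mol. Of its class 196 steps are computed alike: for them that move has a median of -1.6 kcal/mol, and eight of ten lie between -2.2 kcal/mol and 0.0 kcal/mol: this step lies at the upper edge of that span. In eight of ten or more of these steps the class's median, added to the barrier at M06-2X/def2-TZVP, gave the barrier at ωB97M-V/def2-TZVP to within 1.6 kcal/mol: on a next step of the class computed alike allow for that much. For this step the sum is 65.0 kcal/mol and the barrier at ωB97M-V/def2-TZVP 66.6 kcal/mol: 1.6 kcal/mol apart, within the allowance; with nothing added the two barriers lie 0.0 kcal/mol apart; this step is itself among the 196 steps counted.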